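Let us start with what the forecaster has on the board and what it lacks. It has the two drawn structures, the list of bonds that change, the method and the medium. It has no energy, no distance, no bond order. We put ourselves in the same place for a moment and look at `N[C@H:5]1[CH:6]=[C-:3][NH+:4]=[CH:9]1`.

The ring as drawn has five members. C3 carries a formal negative charge and sits next to N4, which carries the formal positive charge and a hydrogen. N4 is drawn with a double bond to C9. C5 is the saturated ring carbon and bears the amino group. C6 is drawn with a double bond to C3. On the other side of the arrow stands `N/[CH:5]=[CH:9]\[NH:4][C:3]#[CH:6]`, an open chain with no formal charges.

What has to happen is then plain from the drawings. C5-C6 breaks, and that opens the ring. C3-C6 rises to a triple bond. C9-C5 rises to a double bond. N4-C9 drops to a single bond.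

Now the forecaster's line of thought. The forecaster reasoned that the separated charges vanish while an alkyne and an enamine appear, so that the step should release a good deal of energy. It reasoned that a bond cleavage with such a driving force should have its transition state on the reactant side, that is, early. The forecaster argued that a carbon-carbon single bond must still be partly broken while the new pi bonds are incomplete, so that some cost would remain in the barrier. At such a saddle point the breaking bond was expected to be stretched clearly beyond a single bond and yet to be still partly intact.

So much for the whiteboard; we turn to the calculation, and we begin with geometry. The optimised reactant has a C5-C6 distance of 1.52 Å at the reactant end of the path. At the saddle point, where the reacting atoms form a ring of five atoms, we find a C5-C6 distance of 2.09 Å at the transition state, with a single imaginary frequency of 572i cm-1. On that distance, the blind forecast of 2.10 Å for C5-C6 at the transition state is 0.01 Å longer than the calculated value and counts as a hit.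

How far along are the bonds at this point? A word on conventions: the bond orders are of Wiberg's kind, in the IAO basis and the charges are IAO charges, at B3LYP-D3(BJ)/def2-SVP. The breaking bond shows a C5-C6 bond order of 0.48 at the transition state, and next to it stands a C3-C6 bond order of 2.16. On the other flank of the ring the calculation finds a C9-C5 bond order of 1.34 and an N4-C9 bond order of 1.33. In terms of progress, C5-C6 has made 53% of its change in bond order. Along the path the bonds change in one stage. As for where the saddle point lies on the path, the blind forecast that the transition state would be early does not hold: the saddle point is central.

The charges on the two carbons that part can be followed as well. We have C5 with a charge of -0.03 e at the reactant end of the path and C6 with a charge of -0.24 e. Then come C5 with a charge of -0.10 e at the transition state and C6 with a charge of -0.22 e.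

Only now do we ask about energies, and for these the level is ωB97M-V/def2-TZVP//B3LYP-D3(BJ)/def2-SVP in the gas phase and the energies are given in electronic energy, unless something else is named; a barrier is counted from the minimum at the reactant end of the path. From end to end of the path we obtain a reaction energy in electronic energy between the minima at the two ends of the path at ωB97M-V/def2-TZVP//B3LYP-D3(BJ)/def2-SVP in the gas phase that comes to -18.3 kcal/mol. The climb to the saddle point is a barrier in electronic energy above the minimum at the reactant end of the path at ωB97M-V/def2-TZVP//B3LYP-D3(BJ)/def2-SVP in the gas phase that comes to 37.2 kcal/mol. The blind forecast of 22.0 kcal/mol for the barrier in electronic energy above the minimum at the reactant end of the path at ωB97M-V/def2-TZVP//B3LYP-D3(BJ)/def2-SVP in the gas phase lies 15.2 kcal/mol under the calculated value.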